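The forecaster could see the drawn structures, the bonds that change, the level and the medium; it could see no number of the calculation. The reaction as drawn is `FC(F)[N+:4]#[C-:8].CS[c:5]1[n:1][n:7][c:11](SC)[n:10][n:2]1>>CS[C@:5]12[C:8](=[N:4]C(F)F)[C@:11](SC)([N:7]=[N:1]1)[N:10]=[N:2]2`.

The step drawn here, read from left to right, is a [4+1] cycloaddition of an isocyanide to a 1,2,4,5-tetrazine.

Partner A is `[C-:8]#[N+:4]C(F)F`, which bears N4 and C8, and partner B is `CS[c:5]1[n:1][n:7][c:11](SC)[n:10][n:2]1`, which bears N1, N2, C5, N7, N10 and C11.

What do the drawings say? Partner B is a six-membered ring of four nitrogens and two carbons. C5 and C11 stand opposite each other in it, and each bears a methylthio group. C8 is the terminal carbon of partner A, and N4 links it to the difluoromethyl group. Two bonds form, C8-C5 and C8-C11, so C8 bridges the ring. In the drawn product, N1 and N7 share a double bond, as do N2 and N10, and C8 is doubly bound to N4.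

What should the saddle point look like? The forecaster reasoned that C8 would act in both roles at once: its lone pair would feed the empty orbital of the ring, and its own empty orbital would accept density back. The forecaster reasoned that the symmetric ring would give no electronic bias between the two new bonds. It expected any difference to come from the bent approach of the isocyanide and from the folding of the ring. The forecaster concluded that the step would be concerted, with one bond noticeably more advanced than the other. It guessed a value for each new bond length.

How high should the climb be? The forecaster argued that puckering the ring would cost energy, and it reasoned that a strong acceptor ring and two new carbon-carbon sigma bonds would work the other way. It guessed a value for the barrier from that balance. The forecaster pictured both bonds still beyond bonding distance at the saddle point, and it concluded that the transition state would be central.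

Now the geometry. In the calculation, the path runs in one stage. The optimised saddle point has C8-C5 measuring 2.08 Å at the transition state.

The forecast of 2.12 Å for C8-C5 was 0.04 Å too long, which counts as a hit.

The same structure has C8-C11 measuring 1.95 Å.

The forecast of 2.40 Å for C8-C11 was 0.45 Å too long.

The computed product has C8-C5 measuring 1.56 Å at the product end of the path and C8-C11 measuring 1.58 Å.

How far have the bonds come at the saddle point? In what follows, the charges are IAO charges and the bond orders are of Wiberg's kind, in the IAO basis, at B3LYP-D3(BJ)/def2-SVP. The new bonds stand at C8-C5 with a bond order of 0.35 at the transition state and C8-C11 with a bond order of 0.43. Inside the ring, the nitrogen pairs show N2-N10 with a bond order of 1.62 and N7-N1 with a bond order of 1.60. Around C5 the calculation has C5-N2 with a bond order of 1.17 and C5-N1 with a bond order of 1.18, and around C11 it has N10-C11 with a bond order of 1.15 and C11-N7 with a bond order of 1.15. The link from the terminal carbon to its nitrogen stands as C8-N4 with a bond order of 2.39. In terms of progress, C8-C5 has covered 40% of the way to its product bond order, and C8-C11 has covered 51% of the way to its product bond order. The two forming bonds have made 46% of their change in bond order on average. On the shape of the saddle point as a whole, the blind forecast that the transition state would be central holds: this is a central transition state.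

Which way does charge move? Partner A has given up 0.14 e of charge at the transition state, and partner B has taken up 0.14 e of charge at the transition state. The terminal carbon C8 carries -0.02 e on C8 at the reactant end of the path and then 0.13 e on C8 at the transition state. As for the frontier orbitals, the gap from the HOMO of partner B to the LUMO of partner A at B3LYP-D3(BJ)/def2-SVP, 5.7 eV, is smaller than the gap from the HOMO of partner A to the LUMO of partner B at B3LYP-D3(BJ)/def2-SVP, 6.2 eV.

What remains is the energy. Here, unless something else is named, barriers are counted from the separated molecules and given in electronic energy, in the gas phase, at ωB97M-V/def2-TZVP//B3LYP-D3(BJ)/def2-SVP. For the whole step, the calculation has a reaction energy of -5.8 kcal/mol in electronic energy between the separate, relaxed molecules of the two sides at ωB97M-V/def2-TZVP//B3LYP-D3(BJ)/def2-SVP in the gas phase. Split into its parts, the 1.3 kcal/mol of electronic energy to distort partner A, the 29.4 kcal/mol of electronic energy to distort partner B and the electronic interaction energy of -12.7 kcal/mol between them add up to the barrier of 18.0 kcal/mol in electronic energy above the separated molecules at B3LYP-D3(BJ)/def2-SVP in the gas phase. With a continuum around the molecules, the barrier, counted from the separated molecules, moves by 0.7 kcal/mol on the way from the gas phase into the SMD (solvation model based on density) continuum model of acetonitrile, at B3LYP-D3(BJ)/def2-SVP, in electronic energy: the two values count as about the same. In the other continuum, the barrier, counted from the separated molecules, rises by 1.8 kcal/mol on the way from the gas phase into the SMD (solvation model based on density) continuum model of toluene, at B3LYP-D3(BJ)/def2-SVP, in electronic energy.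

How high is the barrier across the methods? With the saddle point and the minima on both sides kept as optimised at B3LYP-D3(BJ)/def2-SVP, the barrier in electronic energy above the separated molecules in the gas phase comes to 18.0 kcal/mol at B3LYP-D3(BJ)/def2-SVP, 18.1 kcal/mol at M06-2X/6-31G(d), 15.7 kcal/mol at PBE0-D3(BJ)/def2-TZVP, 20.9 kcal/mol at ωB97X-D/6-311+G(d,p) and 21.6 kcal/mol at ωB97M-V/def2-TZVP.

The blind forecast of 18.0 kcal/mol for the barrier in electronic energy above the separated molecules at ωB97M-V/def2-TZVP//B3LYP-D3(BJ)/def2-SVP in the gas phase was 3.6 kcal/mol too low.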